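Reading the drawing first. The difluoromethyl member is `FC(F)[C@@:2]12O[C@@H:8]([CH:5]=[CH:7]1)[C:3](C(F)(F)F)=[C:6]2C(F)(F)F`. C2 and C8 are the two bridgeheads, and an oxygen links them directly. One carbon bridge runs through C6 and C3, each of which carries a trifluoromethyl group; the other runs through C7 and C5, which carry only hydrogens. C2 bears the difluoromethyl group, while C8 bears a hydrogen. The 4-bromophenyl member is `FC(F)(F)[C:3]1=[C:6](C(F)(F)F)[C@:2]2(c3ccc(Br)cc3)O[C@H:8]1[CH:5]=[CH:7]2`: same skeleton, same two trifluoromethyl groups, with the 4-bromophenyl group on C2 in place of the difluoromethyl group.

The step as drawn for the first member is `FC(F)[C@@:2]12O[C@@H:8]([CH:5]=[CH:7]1)[C:3](C(F)(F)F)=[C:6]2C(F)(F)F>>FC(F)[c:2]1o[cH:8][c:3](C(F)(F)F)[c:6]1C(F)(F)F.[CH:7]#[CH:5]`. C2-C7 breaks and C8-C5 breaks. C5 and C7 leave as acetylene, and the ring holding the oxygen stays behind as a furan. The second member does the same thing. The one change therefore sits directly on an atom that loses a bond, with C8 at the opposite bridgehead.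

The forecaster reasoned that a flat aryl ring on C2 could conjugate with the pi system forming there. The forecaster argued that this should spread the partial charge or radical character at C2. The forecaster thought the saturated difluoromethyl group could offer none of this. The forecaster expected the 4-bromophenyl member to have the lower barrier, and it guessed a size for the gap.

Energies are given in electronic energy at ωB97M-V/def2-TZVP//B3LYP-D3(BJ)/def2-SVP in the gas phase, unless something else is named, and a barrier is counted from the reactant at its lowest located minimum. The blind forecast that the 4-bromophenyl member would have the lower barrier holds: the barrier in electronic energy above the reactant at its lowest located minimum at ωB97M-V/def2-TZVP//B3LYP-D3(BJ)/def2-SVP in the gas phase for the 4-bromophenyl member, 39.7 kcal/mol, is lower than that for the difluoromethyl member, 42.2 kcal/mol. The blind forecast of 2.0 kcal/mol for the gap by which the 4-bromophenyl member would lie below the other, both barriers taken in electronic energy above the reactant at its lowest located minimum at ωB97M-V/def2-TZVP//B3LYP-D3(BJ)/def2-SVP in the gas phase, came out 0.5 kcal/mol too small, which counts as a hit.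

With the group on C2 swapped from difluoromethyl to 4-bromophenyl, the barrier in electronic energy above the reactant at its lowest located minimum at ωB97M-V/def2-TZVP//B3LYP-D3(BJ)/def2-SVP in the gas phase of the 4-bromophenyl member lies 2.5 kcal/mol below that of the difluoromethyl member.

Now the transition state of each member. Charges are IAO charges and bond orders are Wiberg bond orders in the IAO basis, at B3LYP-D3(BJ)/def2-SVP. Start with C2-C7, the bond on the atom that carries the change, along with the other reacting carbons: the two members are about the same in the share of its change in bond order that C2-C7 has made, the charge on C8, the charge on C5 and the charge on C7, all at the transition state.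

Next comes C8-C5, the bond at the other bridgehead. The share of its change in bond order that C8-C5 has made at the transition state of the difluoromethyl member, 61%, is larger than that at the transition state of the 4-bromophenyl member, 55%. Within the first member, at the transition state of the difluoromethyl member, C8-C5 and C2-C7 are about equally far along.

Back on C2 itself, the charge on C2 at the transition state of the 4-bromophenyl member, 0.20 e, is more positive than that at the transition state of the difluoromethyl member, 0.17 e. As for the place on the path, the transition state is central in both members.

Then the end of the step, with acetylene and each member's furan apart. The reaction energy in electronic energy between the separate, relaxed molecules of the two sides at ωB97M-V/def2-TZVP//B3LYP-D3(BJ)/def2-SVP in the gas phase for the difluoromethyl member, 18.9 kcal/mol, is higher than that for the 4-bromophenyl member, 14.4 kcal/mol.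

For later use, one more pair of barriers: the barrier in electronic energy above the reactant at its lowest located minimum at B3LYP-D3(BJ)/def2-SVP in the gas phase for the difluoromethyl member, 37.0 kcal/mol, is higher than that for the 4-bromophenyl member, 33.9 kcal/mol.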